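The ring of atoms in which the bonds change can be read from one drawn case, the bromo member: `Br[c:3]1o[cH:4][cH:2][cH:6]1.Fc1cccc([CH:7]=[O:8])c1>>Fc1cccc([C@H:7]2[C@@H:4]3O[C@@:3](Br)([CH:6]=[CH:2]3)[O:8]2)c1`. Six atoms make up that ring at the transition state: C3, C6, C2 and C4 of the heterocycle, with C7 and O8 of the aldehyde `O=Cc1cccc(F)c1`. The heterocycle itself, `Brc1ccco1`, is a ring of five atoms, and its oxygen carries no label.

Which bonds change? Two bonds form, C4-C7 and C3-O8, and the drawing shows none breaking. Around the ring the remaining links shift: C7-O8 drops to a single bond, C4-C2 drops to a single bond, C6-C3 drops to a single bond, and C2-C6 rises to a double bond. The product, `Fc1cccc([C@@H:7]2[O:8][C@:3]3(Br)[CH:6]=[CH:2][C@H:4]2O3)c1`, has C3 and C4 linked through three bridges: the unlabelled ring oxygen, the pair C6 and C2, and the pair O8 and C7. Every member of the series runs through this same ring of six atoms with the same aldehyde, and in every product C7 holds the fluorinated benzene ring.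

What differs from member to member? One group does, the group on C3. Beside the bromo compound stand `CO[c:3]1[cH:6][cH:2][cH:4]o1` with its methoxy group, `CS[c:3]1[cH:6][cH:2][cH:4]o1` with its methylthio group, `CC[c:3]1[cH:6][cH:2][cH:4]o1` with its ethyl group and `Cl[c:3]1[cH:6][cH:2][cH:4]o1` with its chloro group. This group sits directly on a reacting atom: C3 takes the new bond to O8. At the other end of the ring oxygen, C4 bears a hydrogen in all five. In each product C3 holds the group together with three further bonds, to the ring oxygen, to O8 and to C6.

How do the groups sort as drawn? The atom bonded to C3 gives three sets. The methoxy and methylthio groups attach through an oxygen and a sulfur atom, each carrying a methyl group. The ethyl group attaches through a carbon atom. The bromo and chloro groups are single halogen atoms with nothing beyond them. The size of the ring at the transition state gives no further sets, as it is six atoms for every member.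

How high is the barrier for each group? Unless something else is named, an energy here is an electronic energy at ωB97M-V/def2-TZVP on geometries from B3LYP-D3(BJ)/def2-SVP in the gas phase and a barrier is counted from the separated molecules. Across the five groups on C3, the calculation places the transition states as follows, in rising order of the barrier in electronic energy above the separated molecules at ωB97M-V/def2-TZVP//B3LYP-D3(BJ)/def2-SVP in the gas phase: the methoxy member, 14.6 kcal/mol; the methylthio member, 20.5 kcal/mol, and the ethyl member, 21.2 kcal/mol, about the same; the chloro member, 23.6 kcal/mol, and the bromo member, 24.3 kcal/mol, about the same. The series spans a range of 9.7 kcal/mol between the lowest and the highest value of the barrier in electronic energy above the separated molecules at ωB97M-V/def2-TZVP//B3LYP-D3(BJ)/def2-SVP in the gas phase in the series. The energies of the geometry calculation itself span a range of 10.7 kcal/mol between the lowest and the highest value of the barrier in electronic energy above the separated molecules at B3LYP-D3(BJ)/def2-SVP in the gas phase in the series.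

What does the whole step cost or release for each group? The bromo compound and the aldehyde, on closing to the bridged product, come to a reaction energy of 1.9 kcal/mol in electronic energy between the separate, relaxed molecules of the two sides at ωB97M-V/def2-TZVP//B3LYP-D3(BJ)/def2-SVP in the gas phase for the bromo member. The step from the methoxy compound carries a reaction energy of -4.2 kcal/mol in electronic energy between the separate, relaxed molecules of the two sides at ωB97M-V/def2-TZVP//B3LYP-D3(BJ)/def2-SVP in the gas phase for the methoxy member. With the methylthio group on C3 the calculation has a reaction energy of 2.5 kcal/mol in electronic energy between the separate, relaxed molecules of the two sides at ωB97M-V/def2-TZVP//B3LYP-D3(BJ)/def2-SVP in the gas phase for the methylthio member. The ethyl group brings a reaction energy of 0.9 kcal/mol in electronic energy between the separate, relaxed molecules of the two sides at ωB97M-V/def2-TZVP//B3LYP-D3(BJ)/def2-SVP in the gas phase for the ethyl member. The chloro compound completes the set with a reaction energy of 1.2 kcal/mol in electronic energy between the separate, relaxed molecules of the two sides at ωB97M-V/def2-TZVP//B3LYP-D3(BJ)/def2-SVP in the gas phase for the chloro member.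

The charges are IAO charges and the bond orders are of Wiberg's kind, in the IAO basis, at B3LYP-D3(BJ)/def2-SVP. How far have the two new bonds come by the saddle point? The two forming bonds have made 53% of their change in bond order on average at the transition state of the bromo member, and the two forming bonds have made 50% of their change in bond order on average at the transition state of the methoxy member. For the sulfur and carbon cases, the two forming bonds have made 56% of their change in bond order on average at the transition state of the methylthio member, and the two forming bonds have made 54% of their change in bond order on average at the transition state of the ethyl member. The chloro compound remains: the two forming bonds have made 52% of their change in bond order on average at the transition state of the chloro member. And where on the path does the saddle point lie? The transition state is central in all five members.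

How evenly do the two bonds change? In rising order of the synchronicity at the transition state: the methoxy member, 0.65, and the methylthio member, 0.70, about the same; the bromo member, 0.79, and the chloro member, 0.79, and the ethyl member, 0.81, about the same. Which of the two new bonds has come further? At the transition state of the methoxy member, C4-C7 is further along than C3-O8, and at the transition state of the methylthio member, C4-C7 is further along than C3-O8. For the halogen case with bromine, C4-C7 is further along than C3-O8 at the transition state of the bromo member.

The charges come next, beginning with the two carbon atoms of the new carbon-carbon bond. What does the aldehyde carbon C7 carry? The calculation has a charge of 0.12 e on C7 at the transition state of the bromo member, a charge of 0.13 e on C7 at the transition state of the methoxy member and a charge of 0.12 e on C7 at the transition state of the methylthio member. Next come a charge of 0.12 e on C7 at the transition state of the ethyl member and a charge of 0.12 e on C7 at the transition state of the chloro member. And its partner C4, the atom with the hydrogen? Here stand a charge of 0.03 e on C4 at the transition state of the bromo member, a charge of 0.03 e on C4 at the transition state of the methoxy member and a charge of 0.04 e on C4 at the transition state of the methylthio member, then a charge of 0.03 e on C4 at the transition state of the ethyl member and a charge of 0.03 e on C4 at the transition state of the chloro member.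

The other new bond joins C3, the atom that bears the varied group, to O8. What charge does C3 carry at the transition state? In rising order of the charge on C3 at the transition state: the methylthio member, 0.18 e; the bromo member, 0.23 e; the chloro member, 0.28 e; the ethyl member, 0.34 e; the methoxy member, 0.49 e. Does the charge on C3 go along with the barrier here?

Among the five members, in six of the eight pairs that differ in both, the lower barrier in electronic energy above the separated molecules at ωB97M-V/def2-TZVP//B3LYP-D3(BJ)/def2-SVP in the gas phase goes with the more positive charge on C3 at the transition state, in the other two with the less positive.

O8 stands at the other end of the same new bond, and it comes from the aldehyde. What charge does it carry at the transition state? In rising order of the charge on O8 at the transition state: the methoxy member, -0.55 e, and the methylthio member, -0.53 e, about the same; the ethyl member, -0.49 e, and the bromo member, -0.48 e, and the chloro member, -0.48 e, about the same. Does the charge on O8 go along with the barrier here?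

Among the five members, in every pair that differs in both, the lower barrier in electronic energy above the separated molecules at ωB97M-V/def2-TZVP//B3LYP-D3(BJ)/def2-SVP in the gas phase goes with the more negative charge on O8 at the transition state; in three further pairs the barrier differs though that charge does not.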